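What could the forecaster see, and what was hidden? It saw the drawn structures, the list of bonds that change, and the method and medium to be used. It saw none of the energies, distances or bond orders that follow below.

The reactant is `OCC1(CO)CO1`, with labels `OC[C:9]1(CO)[O:1][CH2:8]1`. A ring of three atoms joins C9, O1 and C8. C9 carries two hydroxymethyl groups, and C8 carries H8. In the product `OC[CH:9](CO)[O+:1]=[CH-:8]` the ring is gone. C9-C8 breaks, C8-H8 breaks, and C9-H8 forms. C8 is left bonded to O1 and to its one remaining hydrogen, drawn with a negative formal charge beside a positive oxygen. The three reacting atoms C8, H8 and C9 form a ring of three at the transition state.

What has to be known to guess a barrier from this alone? The forecaster reasoned that the product would be a carbon of two bonds supported by the lone pair of the neighbouring oxygen. It expected such a species to lie high above the closed-shell reactant, and it thought that opening the ring would pay back only a small part of that cost. The forecaster argued that the reverse step should be the insertion of this carbon into a bond to hydrogen next to an ether oxygen. It expected that reverse step to need hardly any climb. The forecaster concluded that the forward barrier should be the cost of the product with a small increment on top. On the same reasoning the transition state was expected to lie close to the product. The forecaster inferred that C9-C8 should then be almost completely parted at the saddle point. It pictured H8 as still bridging the two carbons, so that C8-H8 would be stretched yet still bonded. The hydroxymethyl groups were thought to be spectators, and the forecaster assumed that charge separation would add no penalty.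

Where do the atoms stand at the saddle point? The calculation starts from a C9-C8 distance of 1.46 Å at the reactant end of the path and a C8-H8 distance of 1.09 Å. At the top it gives 1.17 Å for C9-H8 and 1.59 Å for C8-H8 and 1.91 Å for C9-C8 at the transition state. The new bond ends at a C9-H8 distance of 1.10 Å at the product end of the path.

How far has each bond gone? That needs a definition: the charges are IAO charges and the bond orders are of Wiberg's kind, in the IAO basis, at B3LYP-D3(BJ)/def2-SVP. By that count, the calculation gives a C9-H8 bond order of 0.69 at the transition state, a C8-H8 bond order of 0.21 and a C9-C8 bond order of 0.33. As a figure for all of them, the three forming and breaking bonds have made 74% of their change in bond order on average. Does the change come in separate phases? According to the calculation, along the path the bonds change in one stage.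

Which motion carries the system over the top? The saddle point has a single imaginary frequency of 375i cm-1, and of the stretching of the three forming and breaking bonds in the imaginary mode, C8-H8 makes up 83%.

Does charge build up on the migrating hydrogen or on C8? The calculation gives 0.15 e on H8 at the reactant end of the path and 0.18 e on H8 at the transition state. For the carbon it gives -0.08 e on C8 at the reactant end of the path and -0.13 e on C8 at the transition state.

How high is the climb, and from where is it counted? The convention comes before the figure: barriers are counted from the minimum at the reactant end of the path; unless something else is named they are given in electronic energy, in the gas phase, at ωB97M-V/def2-TZVP//B3LYP-D3(BJ)/def2-SVP. The calculation gives an 80.6 kcal/mol barrier in electronic energy above the minimum at the reactant end of the path at ωB97M-V/def2-TZVP//B3LYP-D3(BJ)/def2-SVP in the gas phase. The product side is fixed by a reaction energy of 49.4 kcal/mol in electronic energy between the minima at the two ends of the path at ωB97M-V/def2-TZVP//B3LYP-D3(BJ)/def2-SVP in the gas phase. At this level the reverse step, counted from the minimum at the product end, therefore needs a higher climb than the forecaster expected.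

Now the guesses, one at a time. On the place of the saddle point along the path: the blind forecast that the transition state would be late holds: this is a late transition state. On the bond to the migrating hydrogen: the blind forecast of 1.48 Å for C8-H8 at the transition state came out 0.11 Å too short, which counts as a hit. On the ring bond between the two carbons: the forecast of 2.20 Å for C9-C8 came out 0.29 Å too long. On the energy: the blind forecast of 74.0 kcal/mol for the barrier in electronic energy above the minimum at the reactant end of the path at ωB97M-V/def2-TZVP//B3LYP-D3(BJ)/def2-SVP in the gas phase came out 6.6 kcal/mol too low.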